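`[H]/N=[C:1](/N)[N:4](N)[C-:9]=[NH2+:2]`

Notes to self on the amidine shift. C9-C1 forms and C1-N4 breaks; those are the two bonds that matter. The whole thing, with labels, is `[H]/N=[C:1](/N)[N:4](N)[C-:9]=[NH2+:2]>>[H]/N=[C:1](N)\[C:9](=[N:4]\N)[NH2:2]`.

Reading the reactant `[H]/N=[C:1](/N)[N:4](N)[C-:9]=[NH2+:2]`: N4 is the hub. It carries an amino group, the amidine carbon C1, and the formally anionic carbon C9. C9 in turn is drawn with a double bond to N2, which bears the formal positive charge. C1 has its own imine nitrogen and its own amino group, and neither of these takes part in the list of changing bonds.

Reading the product `[H]/N=[C:1](N)\[C:9](=[N:4]\N)[NH2:2]`: C1 now hangs on C9. The formal charges are gone. C9-N4 rises to a double bond, and C9-N2 drops to a single bond, leaving N2 as a plain amino group. N4 keeps its amino group, so the product has a hydrazone-type end.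

So the amidine carbon moves from N4 to the neighbouring atom C9. C1, N4 and C9 are the three labelled atoms that make up the ring at the transition state; C9-N2 lies outside that ring.

Questions to carry along the path. Where do C1 and C9 stand at the start of the stretch in which the bonds change, and what is the energy there? Where on that stretch does the transition state lie? Do the bond changes come in one go or in separate phases? How high is the barrier?

Conventions before any numbers. For the bond data, bond orders are Wiberg bond orders in the IAO basis and charges are IAO charges. For the energies, unless something else is named, an energy here is an electronic energy at B3LYP-D3(BJ)/def2-SVP in the gas phase, and a barrier is counted from the minimum at the reactant end of the path.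

Start of the stretch. The things to look at are the gap from C9 to C1 across N4 and the bond that C1 still has to N4: at 1% of the stretch of the path in which the bonds change the electronic energy at B3LYP-D3(BJ)/def2-SVP in the gas phase is 18.5 kcal/mol above the minimum at the reactant end of the path, with C9-C1 at 2.23 Å (bond order 0.04), C1-N4 at 1.46 Å (0.92).

Next stop is the middle of the stretch, same two distances, same two bond orders, plus the energy. In the calculation, at 49% of that stretch the energy is 41.8 kcal/mol, with C9-C1 at 1.84 Å (bond order 0.35), C1-N4 at 1.60 Å (0.71).

Now the location of the top. On the computed path, the transition state comes at 59% of the stretch of the path in which the bonds change. Geometry there is worth noting for later, with both contacts of C1 in view: at 59% of the stretch of the path in which the bonds change the electronic energy at B3LYP-D3(BJ)/def2-SVP in the gas phase is 44.8 kcal/mol above the minimum at the reactant end of the path, with C9-C1 at 1.73 Å (bond order 0.56), C1-N4 at 1.69 Å (0.54). As a label for this saddle point, judged by how far the bond changes have come, the transition state is central.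

On the question of phases, along the path the bonds change in one stage. The halfway marks of the two bonds go into the notes as they stand: C9-C1 reaches half of its change at 56% of the stretch of the path in which the bonds change, and C1-N4 reaches half of its change at 61% of that stretch.

Last item, the height. The path's own top corresponds to a barrier of 44.8 kcal/mol in electronic energy above the minimum at the reactant end of the path at B3LYP-D3(BJ)/def2-SVP in the gas phase. A single-point check on the same geometries returns a barrier of 44.4 kcal/mol in electronic energy above the minimum at the reactant end of the path at ωB97M-V/def2-TZVP//B3LYP-D3(BJ)/def2-SVP in the gas phase.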